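The first thought on seeing `COc1cc[n:2]cc1.C[CH:3](C)[F:4]>>COc1cc[n+:2]([CH:3](C)C)cc1.[F-:4]` goes to the ring nitrogen and to the secondary carbon that bears the fluorine. The ring has six atoms and carries a methoxy group para to the nitrogen. C3 carries two methyl groups, one hydrogen and F4. N2-C3 forms and C3-F4 breaks. The product side shows a positive formal charge on N2 and a free fluoride anion.

The step drawn here, read from left to right, is a Menshutkin-type alkylation of an azine at nitrogen by an alkyl halide.

Partner A is `COc1cc[n:2]cc1`, which bears N2, and partner B is `C[CH:3](C)[F:4]`, which bears C3 and F4.

The forecaster pictured N2 attacking C3 from the back side while C3-F4 broke. It reasoned that fluoride would be a poor leaving group because the carbon-fluorine bond was strong and short. The forecaster argued that this bond would have to stretch considerably before N2 could take over. The forecaster expected the methoxy group to make N2 more nucleophilic and to lower the barrier somewhat. The two methyl groups on C3 were thought to obstruct the approach to the back side and to raise the barrier. In the forecaster's view a polar medium would stabilise the incipient ion pair and the reactant complex alike. The forecaster judged that these effects would combine into one figure for the barrier above the reactant complex. The forecaster assumed that C3-F4 would be strongly stretched at the transition state. It reasoned that N2-C3 should still be slightly longer than C3-F4 because the nucleophile was neutral and the carbon secondary and hindered. The forecaster concluded that the poor leaving group and the large stretch would place the transition state late.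

Now the calculation. The path has a single stage, with a saddle point that has a single imaginary frequency of 444i cm-1. The breaking bond comes first among the geometries. The optimised structures take C3-F4 from a C3-F4 distance of 1.43 Å at the reactant end of the path to a C3-F4 distance of 2.03 Å at the transition state. The forecast of 1.95 Å for C3-F4 is 0.08 Å shorter than the calculated value and counts as a hit. The forming bond is the next distance to look at. The path ends with an N2-C3 distance of 1.50 Å at the product end of the path, and the saddle point has an N2-C3 distance of 2.16 Å at the transition state. For this bond, the forecast of 2.05 Å for N2-C3 is 0.11 Å shorter than the calculated value and counts as a hit.

The height of the saddle point needs a convention. Unless something else is named, an energy here is an electronic energy with zero-point energy at B3LYP-D3(BJ)/ma-def2-SVP (with p functions on hydrogen) in a conductor-like polarizable continuum model of acetonitrile, and a barrier is counted from the complex of the two partners; the geometries were optimised in that medium too. The continuum itself has an effect on the climb. Going from the gas phase to a conductor-like polarizable continuum model of acetonitrile at B3LYP-D3(BJ)/ma-def2-SVP (with p functions on hydrogen), both on the geometries optimised in a conductor-like polarizable continuum model of acetonitrile, in electronic energy, lowers the barrier, counted from the separated molecules, by 12.4 kcal/mol. Three further evaluations on the same geometries come before the main figure. One is a 31.7 kcal/mol barrier in electronic energy with zero-point energy above the complex of the two partners at B3LYP-D3(BJ)/def2-TZVP//B3LYP-D3(BJ)/ma-def2-SVP (with p functions on hydrogen) in a conductor-like polarizable continuum model of acetonitrile. Another is a 37.4 kcal/mol barrier in electronic energy with zero-point energy above the complex of the two partners at ωB97X-D/def2-TZVP//B3LYP-D3(BJ)/ma-def2-SVP (with p functions on hydrogen) in a conductor-like polarizable continuum model of acetonitrile. The third is a 38.9 kcal/mol barrier in electronic energy with zero-point energy above the complex of the two partners at M06-2X/def2-TZVP//B3LYP-D3(BJ)/ma-def2-SVP (with p functions on hydrogen) in a conductor-like polarizable continuum model of acetonitrile. The main figure is a 29.4 kcal/mol barrier in electronic energy with zero-point energy above the complex of the two partners at B3LYP-D3(BJ)/ma-def2-SVP (with p functions on hydrogen) in a conductor-like polarizable continuum model of acetonitrile. The blind forecast of 28.0 kcal/mol for the barrier in electronic energy with zero-point energy above the complex of the two partners at B3LYP-D3(BJ)/ma-def2-SVP (with p functions on hydrogen) in a conductor-like polarizable continuum model of acetonitrile lies 1.4 kcal/mol under the calculated value and counts as a hit. Over the whole step the calculation gives a -4.3 kcal/mol reaction energy in electronic energy with zero-point energy between the minima at the two ends of the path at B3LYP-D3(BJ)/ma-def2-SVP (with p functions on hydrogen) in a conductor-like polarizable continuum model of acetonitrile.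

Next comes the flow of charge between the two partners. The charges are IAO charges and the bond orders are of Wiberg's kind, in the IAO basis. The frontier orbitals open this question. The gap from the HOMO of partner A to the LUMO of partner B at B3LYP-D3(BJ)/ma-def2-SVP (with p functions on hydrogen), 7.5 eV, is smaller than the gap from the HOMO of partner B to the LUMO of partner A at B3LYP-D3(BJ)/ma-def2-SVP (with p functions on hydrogen), 8.2 eV. On the path, N2 goes from a charge of -0.36 e on N2 at the reactant end of the path to a charge of -0.22 e on N2 at the transition state. C3 has a charge of 0.21 e on C3 at the reactant end of the path and then a charge of 0.19 e on C3 at the transition state. F4 has a charge of -0.39 e on F4 at the reactant end of the path and then a charge of -0.77 e on F4 at the transition state. For the partners as wholes, partner A has given up 0.25 e of charge at the transition state, and partner B has taken up 0.25 e of charge at the transition state.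

The imaginary mode divides its motion between the two bonds. Of the stretching of the two forming and breaking bonds in the imaginary mode, N2-C3 makes up 41%, and of the stretching of the two forming and breaking bonds in the imaginary mode, C3-F4 makes up 59%. How far have the bonds come at the saddle point? The optimised structure has an N2-C3 bond order of 0.33 at the transition state and a C3-F4 bond order of 0.29. N2-C3 has made 36% of its change in bond order, and C3-F4 has made 65% of its change in bond order. The two forming and breaking bonds have made 50% of their change in bond order on average. The blind forecast that the transition state would be late does not hold: the transition state is central.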